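`C/[CH:5]=[CH:2]\[CH2:7][O:6]/[CH:3]=[CH:1]/c1ccc(C(F)(F)F)cc1`

I start with the reacting atoms as drawn. C1 carries an aryl ring, and that ring bears a trifluoromethyl group at its para position. C3 is a vinyl carbon between C1 and O6. C7 is a methylene group between O6 and C2. C5 is double-bonded to C2 and carries a methyl group. Here is the step: `C/[CH:5]=[CH:2]\[CH2:7][O:6]/[CH:3]=[CH:1]/c1ccc(C(F)(F)F)cc1>>C[C@@H:5]([CH:2]=[CH2:7])[C@@H:1](c1ccc(C(F)(F)F)cc1)[CH:3]=[O:6]`.

I commit to the drawn changes. C1-C5 forms. O6-C7 breaks. C3-O6 rises to a double bond. C7-C2 rises to a double bond. C1-C3 drops to a single bond. C2-C5 drops to a single bond. C3 ends up as an aldehyde carbon, and C7 as a methylene end.

The step drawn here, read from left to right, is a Claisen-type [3,3]-sigmatropic rearrangement of an allyl vinyl or allyl aryl ether, sulfide or amine.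

What would one expect from these structures alone? The forecaster reasoned that the ring of six atoms would couple the two bond changes. It expected neither bond to run clearly ahead of the other. Both bonds should reach comparable degrees of change at a central transition state. The path should pass through a single transition state with no hidden intermediate. The forecaster reasoned that the aryl and methyl groups would lower the barrier, and that a boat-shaped ring would raise it.

Now I turn to the calculation. Energies are given in electronic energy at B3LYP-D3(BJ)/def2-SVP in the gas phase and a barrier is counted from the minimum at the reactant end of the path, unless something else is named. The transition state computed for this step is a boat. The charges are IAO charges and the bond orders are of Wiberg's kind, in the IAO basis.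

I fix my eye on C1-C5 and O6-C7. 26% of the way along the stretch of the path in which the bonds change, the electronic energy at B3LYP-D3(BJ)/def2-SVP in the gas phase lies 27.9 kcal/mol above the minimum at the reactant end of the path; C1-C5 measures 2.64 Å (bond order 0.11), O6-C7 measures 1.88 Å (0.52).

Where does the transition state lie? The transition state is reached at 39% of the stretch of the path in which the bonds change. On its place between the two ends, the blind forecast that the transition state would be central holds: the two forming and breaking bonds have made 44% of their change in bond order at the transition state, on average: by that measure (under 40% early, over 60% late) it is central; where it lies on the way, in per cent of the stretch, is another measure.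

Do C1-C5 and O6-C7 change together? The blind forecast that the two bonds would change together along the path does not hold: along the path C1-C5 lags behind O6-C7. For each bond I want its midpoint. O6-C7 is half changed at 29% of the stretch of the path in which the bonds change, while C1-C5 is half changed at 62% of that stretch.

Now the energy at the top. How high is the climb? The calculation arrives at a barrier that comes to 36.1 kcal/mol in electronic energy above the minimum at the reactant end of the path at ωB97M-V/def2-TZVP//B3LYP-D3(BJ)/def2-SVP in the gas phase. Next to it stands a barrier that comes to 29.7 kcal/mol in electronic energy above the minimum at the reactant end of the path at B3LYP-D3(BJ)/def2-SVP in the gas phase. The blind forecast of 31.0 kcal/mol for the barrier in electronic energy above the minimum at the reactant end of the path at B3LYP-D3(BJ)/def2-SVP in the gas phase proved 1.3 kcal/mol too high, which counts as a hit.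

How many stages does the path have? The blind forecast that the path would run in one stage holds: the path has a single stage.

I return to C1-C5 and O6-C7. 99% of the way along the stretch of the path in which the bonds change, the electronic energy at B3LYP-D3(BJ)/def2-SVP in the gas phase lies 6.0 kcal/mol above the minimum at the reactant end of the path; C1-C5 measures 1.71 Å (bond order 0.86), O6-C7 measures 2.58 Å (0.02). At 99% of that stretch the path is not yet at its end: the energy there lies 14.6 kcal/mol above the minimum at the product end of the path. The step comes with a -8.6 kcal/mol reaction energy in electronic energy between the minima at the two ends of the path at B3LYP-D3(BJ)/def2-SVP in the gas phase.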